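Notes to self on the halogen swap. Start with the drawings: `COC(=O)[C:2]1=[C:5](F)[O:9][C:8](=[O:4])[C:3]1=[O:1]` and `COC(=O)[C:2]1=[C:5](Cl)[O:9][C:8](=[O:4])[C:3]1=[O:1]` differ in one atom, the group on C5, which is fluorine in the fluoro member and chlorine in the chloro member. Each reactant is a five-membered ring. C2 carries the ester group and is double bonded to C5, while C5 is also bonded to the ring oxygen O9. C3 and C8 are both carbonyl carbons, and C8 sits between O9 and C3.

In the reaction C8 leaves with O4 as carbon monoxide, `[C-:8]#[O+:4]`, which takes two breaking bonds: O9-C8 and C8-C3. The ring opens to `COC(=O)[C:2](=[C:3]=[O:1])[C:5](=[O:9])F` or `COC(=O)[C:2](=[C:3]=[O:1])[C:5](=[O:9])Cl`. O9-C5 rises to a double bond and C2-C5 drops to a single bond, giving the acyl halide end. C3-C2 rises to a double bond, giving the ketene end, and C8-O4 rises to a triple bond in the carbon monoxide. The halogen is therefore on an atom whose bonds change, but on neither breaking bond.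

What should the swap do? The forecaster reasoned that a halogen on C5 would pair its lone pairs with the ring oxygen, and that this would stabilize the reactant far better with fluorine. It also thought that fluorine would compete with O9 as that oxygen pushed its lone pair toward C5. Chlorine was expected to do both more weakly. The forecaster concluded that the chloro member should need less energy to reach its transition state. It reasoned that a halogen one atom removed from the breaking bonds would open only a limited gap.

Energies are given in electronic energy at ωB97M-V/def2-TZVP//B3LYP-D3(BJ)/def2-SVP in the gas phase, unless something else is named, and a barrier is counted from the reactant at its lowest located minimum. Concerning the direction, the blind forecast that the chloro member would have the lower barrier does not hold: the barrier in electronic energy above the reactant at its lowest located minimum at ωB97M-V/def2-TZVP//B3LYP-D3(BJ)/def2-SVP in the gas phase for the fluoro member, 15.3 kcal/mol, is lower than that for the chloro member, 21.1 kcal/mol. The blind forecast of 2.0 kcal/mol for the gap by which the chloro member would lie below the other, both barriers taken in electronic energy above the reactant at its lowest located minimum at ωB97M-V/def2-TZVP//B3LYP-D3(BJ)/def2-SVP in the gas phase, came out 7.8 kcal/mol too large. For the swap on C5, the barrier in electronic energy above the reactant at its lowest located minimum at ωB97M-V/def2-TZVP//B3LYP-D3(BJ)/def2-SVP in the gas phase of the fluoro member lies 5.8 kcal/mol below that of the chloro member.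

Now the transition states, bond by bond. The bond orders are of Wiberg's kind, in the IAO basis, at B3LYP-D3(BJ)/def2-SVP. O9 is the atom bonded to C5. The next bond to ask about is O9-C8, then C8-C3. O9-C8 is further along than C8-C3 at the transition state of the fluoro member, and O9-C8 is further along than C8-C3 at the transition state of the chloro member. Setting the two members side by side, the two members are about the same in the mean share of their change in bond order that the two breaking bonds have made, the share of its change in bond order that O9-C8 has made, the share of its change in bond order that C8-C3 has made and the synchronicity, all at the transition state. As for the position on the path, the transition state is late in both members.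

The step ends at the open chain and free carbon monoxide, and the reaction energy in electronic energy between the separate, relaxed molecules of the two sides at ωB97M-V/def2-TZVP//B3LYP-D3(BJ)/def2-SVP in the gas phase for the chloro member, 1.7 kcal/mol, is higher than that for the fluoro member, -2.3 kcal/mol. Last, the barriers on the level of the geometries themselves: the barrier in electronic energy above the reactant at its lowest located minimum at B3LYP-D3(BJ)/def2-SVP in the gas phase for the chloro member, 20.8 kcal/mol, is higher than that for the fluoro member, 15.8 kcal/mol.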